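Of the bonds this step has to break, which has gone further at the transition state?

I start from the drawing: `O=[N+]([O-])c1c[c:4]2c(cc1F)[c:7]([C:8](=[O:5])[O-:1])[n:3][o:2]2>>[O:5]=[C:8]=[O:1].O=[N+]([O-])c1c[c:4]([O-:2])c([C:7]#[N:3])cc1F`.

The step drawn here, read from left to right, is a Kemp decarboxylation, in which a 1,2-benzisoxazole-3-carboxylate loses carbon dioxide as the N-O bond breaks, drawn as one step.

I read the left side now. The reactant is a benzene ring fused to a five-membered ring. That ring runs from C4 through O2 and N3 to C7, then back through a fused carbon. C7 carries the carboxylate group: C8 is bound to O5 and O1, and O1 holds the negative charge. The benzene ring also carries a nitro group and a fluorine.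

Now the right side. C8, O1 and O5 leave as carbon dioxide. The other product keeps the benzene ring, with C7 and N3 in a cyano group and with the negative charge on O2, which stays on C4.

I list the changes. Two bonds break: C8-C7 and N3-O2. O1-C8 rises to a double bond. C7-N3 goes from a double bond to a triple bond.

Three questions are open. How stretched are the two breaking bonds at the saddle point? How far has each come? What happens on O2?

I begin with the geometry. The saddle point carries a single imaginary frequency of 415i cm-1. On the left I have C8-C7 at 1.53 Å at the reactant end of the path and N3-O2 at 1.40 Å. The saddle point shows lengths of 1.81 Å for C8-C7 and 2.06 Å for N3-O2 at the transition state.

Lengths alone leave the second question open, and I need a measure for it: by bond order is meant the Wiberg bond order in the IAO basis, by charge the IAO charge, at B3LYP-D3(BJ)/ma-def2-SVP (with p functions on hydrogen). The bond order of C8-C7 at the transition state, 0.50, is larger than that of N3-O2, 0.39. As for progress, C8-C7 has covered 45% of the way to its product bond order at the transition state, and N3-O2 has covered 64% of the way to its product bond order. My opening question now has its answer: at the transition state, C8-C7 is less advanced than N3-O2. The two breaking bonds have made 55% of their change in bond order on average at the transition state, and the saddle point is central. I also check the shape of the path: the path runs in one stage.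

What of the bonds that stay? The optimised structure has C7-N3 with a bond order of 2.14 at the transition state and O2-C4 with a bond order of 1.34.

Next comes O2, the atom that ends up with the negative charge. The calculation has O2 with a charge of -0.19 e at the reactant end of the path and O2 with a charge of -0.49 e at the transition state.

How high is the climb? I fix the terms here: what follows is electronic energy at M06-2X/def2-TZVP on geometries from B3LYP-D3(BJ)/ma-def2-SVP (with p functions on hydrogen) in a conductor-like polarizable continuum model of acetonitrile, with each barrier counted from the minimum at the reactant end of the path, wherever nothing else is named; the geometries were optimised in that medium too. The climb comes out as a barrier of 28.6 kcal/mol in electronic energy above the minimum at the reactant end of the path at M06-2X/def2-TZVP//B3LYP-D3(BJ)/ma-def2-SVP (with p functions on hydrogen) in a conductor-like polarizable continuum model of acetonitrile.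

Where does the step end? The path closes with a -28.4 kcal/mol reaction energy in electronic energy between the minima at the two ends of the path at M06-2X/def2-TZVP//B3LYP-D3(BJ)/ma-def2-SVP (with p functions on hydrogen) in a conductor-like polarizable continuum model of acetonitrile.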